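A: Start with the groups in `O=[C:8]1[CH2:1][CH2:2][C@H:4]1F`: C4 carries a fluorine and one hydrogen, and its ring neighbour C8 is the carbonyl carbon.

B: And the other two ring atoms?

A: C1 and C2 are plain methylene carbons. C1 is bonded to C8, C2 to C4, and C1 and C2 to each other, so the four carbons close a four-membered ring. The molecule is a cyclobutanone with its fluorine on a carbon next to the carbonyl group.

B: What stands on the other side of the arrow?

A: The whole reaction is `O=[C:8]1[CH2:1][CH2:2][C@H:4]1F>>O=[C:8]=[CH:4]F.[CH2:1]=[CH2:2]`.

B: Which ring bonds are lost?

A: Two of the four: C4-C2 breaks and C1-C8 breaks. These two share no atom; they are opposite edges of the ring.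

B: And the two ring bonds that remain?

A: C4-C8 rises to a double bond, and C2-C1 rises to a double bond.

B: Where does that leave each atom?

A: C8 keeps its oxygen and now carries double bonds on both sides, one to oxygen and one to C4. That piece of the ring is `O=[C:8]=[CH:4]F`, a fluoroketene, and C4 still holds its fluorine and its hydrogen. C1 and C2 leave as `C=C`, ethylene, each with its two hydrogens.

B: Does any new connection appear between atoms that were apart in the reactant?

A: None does. Each atom keeps only neighbours it already had. C4 is the one stereocentre drawn in the reactant, and neither product as drawn has one.

B: So one ring gives two molecules, and the carbon-fluorine bond is drawn intact on both sides.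

A: Energies are electronic, at B3LYP-D3(BJ)/def2-SVP; the barrier is counted from the minimum at the reactant end of the path; each number in a solvent rests on single points at the gas-phase geometries and is set against the gas phase; 0.5 kcal/mol or less counts as about the same.

B: The calculation finds a barrier of 53.4 kcal/mol in the gas phase for the cleavage of this ring.

A: The conductor-like model lowers the barrier by 1.0 kcal/mol in acetonitrile and lowers it by 0.5 kcal/mol in toluene: the second counts as about the same as in the gas phase.

B: SMD raises the barrier by 0.8 kcal/mol in acetonitrile and raises it by 1.0 kcal/mol in toluene.

A: Between the conductor-like model and SMD the barrier differs most for acetonitrile: by 1.8 kcal/mol, SMD's being the higher.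

B: By charge is meant the IAO charge.

A: The labelled atoms are C1, C2, C4 and C8, the four ring carbons as drawn, and at them C4-C2 and C1-C8 break, and C4-C8 and C2-C1 rise to double bonds.

B: At the transition state the labelled atoms bear 0.32 e less charge, signs aside, than at the reactant end of the path.

A: Of every 100 steps computed alike whose labelled atoms bear over 0.10 e less charge, signs aside, at the transition state, acetonitrile in the conductor-like model lowers the barrier in 31, leaves it about the same in 36 and raises it in 33: this step is one of the 31 with the lower barrier; in SMD acetonitrile raises this step's barrier.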